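`COC(=O)O[C:8]1=[CH:3][CH:7]=[CH:5][CH2:1][S:10](=O)(=O)[CH2:6]1`

The sulfonyl sulfur S10, with its two oxygens, stands between the methylene carbons C1 and C6 in the seven-membered ring of the reactant: `COC(=O)O[C:8]1=[CH:3][CH:7]=[CH:5][CH2:1][S:10](=O)(=O)[CH2:6]1>>COC(=O)O[C:8](/[CH:3]=[CH:7]\[CH:5]=[CH2:1])=[CH2:6].O=[S:10]=O`. As drawn, from left to right, this step is a cheletropic loss of sulfur dioxide from a 2,7-dihydrothiepine 1,1-dioxide to a hexa-1,3,5-triene whose middle double bond is cis along the chain. On its other side C6 is bonded to C8, the ring carbon that bears the methyl carbonate group through an oxygen atom, and C1 is bonded to C5. The ring holds two double bonds, C3-C8 and C5-C7, linked through the single bond C7-C3, and C3, C7 and C5 each carry one hydrogen. The carbon-sulfur bonds C1-S10 and C6-S10 break in the same step, and S10 departs with its two oxygens as sulfur dioxide. C1-C5, C7-C3 and C8-C6 each rise to a double bond, while C5-C7 and C3-C8 each drop to a single bond. C1 and C6 are now the methylene ends of the open chain, and C8 bears the carbonate oxygen on a new double bond to C6. Geometries from B3LYP-D3(BJ)/def2-SVP; on them electronic energies in the gas phase, barriers from the reactant at its lowest located minimum. From M06-2X/def2-TZVP to ωB97M-V/def2-TZVP this step's barrier goes from 32.1 kcal/mol to 34.8 kcal/mol: by +2.7 kcal/mol. Among the 109 steps of its class computed alike the median move is +2.7 kcal/mol; between +2.5 kcal/mol and +3.0 kcal/mol lie eight of ten: this step lies inside that span. The barrier at ωB97M-V/def2-TZVP of a next step computed alike is estimated by its barrier at M06-2X/def2-TZVP with the class's median added, give or take 0.3 kcal/mol: it held in eight of ten or more of these steps. With nothing added this step's barriers at M06-2X/def2-TZVP and at ωB97M-V/def2-TZVP lie 2.7 kcal/mol apart; once the median is added the distance is 0.0 kcal/mol (the sum: 34.8 kcal/mol): within the allowance. This step is itself among the 109 steps counted.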